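Question: in the step `Clc1ccc(-[n:7]2[n:9][n:4][c:3](-c3ccccc3)[n:2]2)cc1>>Clc1ccc([N-:7][N+:2]#[C:3]c2ccccc2)cc1.[N:9]#[N:4]`, which bonds have to change, and how high is the barrier of the step?

Answer: Two bonds have to break, C3-N4 and N7-N9, and no bond forms between atoms that were unbonded in the reactant. The reactant is a tetrazole, a five-membered ring of four nitrogens and one carbon that runs N7, N9, N4, C3, N2 and back to N7. N7 carries the chlorophenyl group and C3 carries the phenyl group, and both of these rings appear unchanged on the product side. Cutting the two bonds divides the tetrazole ring into a two-atom unit, N9 and N4, and a three-atom unit, N7, N2 and C3. The two-atom unit leaves as molecular nitrogen, where N9-N4 is drawn as a triple bond. The three-atom unit stays whole, with the chlorophenyl group on N7, the phenyl group on C3 and N2 in the middle. It is drawn as a nitrile imine, with a formal negative charge on N7, a formal positive charge on N2 and C3-N2 as a triple bond. The reactant as drawn has no formal charges, and the two formal charges of the product cancel. One molecule thus becomes two. What remains is the height of the saddle point between these structures.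

No structure was relaxed in a solvent: each number there rests on single points at the gas-phase geometries and is set against the gas phase; energies are electronic, at B3LYP-D3(BJ)/def2-SVP, the barrier counted from the minimum at the reactant end of the path; 0.5 kcal/mol or less counts as about the same. For the cleavage of the tetrazole into these two products, the calculation finds a barrier of 38.1 kcal/mol in the gas phase. In acetonitrile the conductor-like model raises the barrier by 1.3 kcal/mol and SMD raises it by 2.3 kcal/mol. In toluene the conductor-like model raises the barrier by 0.8 kcal/mol and SMD raises it by 1.7 kcal/mol. In the conductor-like model the barrier comes out about the same in acetonitrile and in toluene: 0.5 kcal/mol apart. By charge is meant the IAO charge. The labelled atoms are the ring atoms of the tetrazole as drawn, N7, N9, N4, C3 and N2, and the bonds that change at them are C3-N4 and N7-N9, which break, and C3-N2 and N9-N4, which are triple as drawn in the products. The labelled atoms bear 0.53 e less charge, whatever its sign, at the transition state than at the reactant end of the path. In every 100 steps computed alike whose labelled atoms bear over 0.10 e less charge, signs aside, at the transition state, acetonitrile in the conductor-like model lowers the barrier in 31, raises it in 34 and leaves it about the same in 35: this step belongs to the 34 with the higher barrier; in SMD acetonitrile raises this step's barrier.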